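In `Clc1ccc([CH:7]=[N+:3]=[N-:5])cc1.C1COC([C:4]#[CH:8])O1>>Clc1ccc([C@H:7]2[N:3]=[N:5][C:4](C3OCCO3)=[CH:8]2)cc1` two bonds have to be made, C7-C8 and N5-C4. Nothing has to break outright: C7-N3, drawn double in the diazo compound, drops to a single bond, and C8-C4, the triple bond of the alkyne, stands as a double bond in the product. The step drawn here, read from left to right, is a 1,3-dipolar cycloaddition of a diazo compound to an alkyne. C7 carries the chlorinated benzene ring, and C4 carries the ring with two oxygen atoms. At the saddle point the reacting atoms form a ring of five atoms.

The saddle point and the minima on both sides were optimised at B3LYP-D3(BJ)/def2-SVP in gas phase. Two questions stand open. How high is that saddle point above the complex of the two partners, and how far do the barrier and the reaction energy differ from level to level when those structures stay as they are? From here on, energies are given in electronic energy at B3LYP-D3(BJ)/def2-SVP in the gas phase and a barrier is counted from the complex of the two partners, unless something else is named. The optimised structures themselves give a barrier of 18.8 kcal/mol above the complex of the two partners, in electronic energy at B3LYP-D3(BJ)/def2-SVP in the gas phase. The step as a whole comes with a -43.9 kcal/mol reaction energy between the minima at the two ends of the path, in electronic energy at B3LYP-D3(BJ)/def2-SVP in the gas phase.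

The other levels are single-point energies on those structures, taken one functional after another and, within each, one basis set after another. The first of them is M06-2X/6-31G(d). The calculation yields a barrier of 19.7 kcal/mol above the complex of the two partners, in electronic energy at M06-2X/6-31G(d)//B3LYP-D3(BJ)/def2-SVP in the gas phase. For the whole step it returns a -50.6 kcal/mol reaction energy between the minima at the two ends of the path, in electronic energy at M06-2X/6-31G(d)//B3LYP-D3(BJ)/def2-SVP in the gas phase. Going from B3LYP-D3(BJ)/def2-SVP to M06-2X/6-31G(d)//B3LYP-D3(BJ)/def2-SVP, in electronic energy in the gas phase, moves the barrier, counted from the complex of the two partners, by 0.9 kcal/mol: the two values count as about the same.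

The same functional with the other basis set is M06-2X/def2-TZVP. For this saddle point the calculation now has a barrier of 21.5 kcal/mol above the complex of the two partners, in electronic energy at M06-2X/def2-TZVP//B3LYP-D3(BJ)/def2-SVP in the gas phase. Over the whole step stands a -44.6 kcal/mol reaction energy between the minima at the two ends of the path, in electronic energy at M06-2X/def2-TZVP//B3LYP-D3(BJ)/def2-SVP in the gas phase. Going from B3LYP-D3(BJ)/def2-SVP to M06-2X/def2-TZVP//B3LYP-D3(BJ)/def2-SVP, in electronic energy in the gas phase, raises the barrier, counted from the complex of the two partners, by 2.7 kcal/mol.

The second functional opens with ωB97X-D/6-311+G(d,p). This saddle point comes out with a barrier of 21.0 kcal/mol above the complex of the two partners, in electronic energy at ωB97X-D/6-311+G(d,p)//B3LYP-D3(BJ)/def2-SVP in the gas phase. The path as a whole carries a -49.7 kcal/mol reaction energy between the minima at the two ends of the path, in electronic energy at ωB97X-D/6-311+G(d,p)//B3LYP-D3(BJ)/def2-SVP in the gas phase. Going from B3LYP-D3(BJ)/def2-SVP to ωB97X-D/6-311+G(d,p)//B3LYP-D3(BJ)/def2-SVP, in electronic energy in the gas phase, raises the barrier, counted from the complex of the two partners, by 2.2 kcal/mol.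

The remaining level is ωB97X-D/def2-TZVP. The same saddle point here has a barrier of 21.9 kcal/mol above the complex of the two partners, in electronic energy at ωB97X-D/def2-TZVP//B3LYP-D3(BJ)/def2-SVP in the gas phase. The path closes with a -48.5 kcal/mol reaction energy between the minima at the two ends of the path, in electronic energy at ωB97X-D/def2-TZVP//B3LYP-D3(BJ)/def2-SVP in the gas phase. Going from B3LYP-D3(BJ)/def2-SVP to ωB97X-D/def2-TZVP//B3LYP-D3(BJ)/def2-SVP, in electronic energy in the gas phase, raises the barrier, counted from the complex of the two partners, by 3.1 kcal/mol.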